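Start with the drawing, class: `CC[N:7](CC(=O)O[C@@H]1C[C@@H]2CC[C@]1(C2(C)C)C)CC.[CH3:8][Cl:6]>>O=C(O[C@H]1[C@@]2(C)CC[C@@H](C1)C2(C)C)C[N+:7]([CH3:8])(CC)CC.[Cl-:6]`. What sits on the reacting atoms? N7 carries two ethyl groups and a methylene, and that methylene is joined to the carbonyl carbon of the ester group. The ester oxygen is joined to a bicyclic ring system carrying three methyl groups. C8 is a methyl carbon, and its one other neighbour is Cl6.

The drawing shows a displacement of halide from an alkyl halide by a tertiary amine.

Which bonds have to change? N7-C8 forms and C8-Cl6 breaks. In the products you see a cationic nitrogen N7 with four carbon neighbours, and Cl6 as a chloride ion.

What would you forecast from these structures alone? The forecaster reasoned that alkyl groups on N7 would make it a better nucleophile than ammonia, and it thought this would bring the barrier down. The forecaster expected the ester group next to the methylene to reduce that nucleophilicity slightly. It thought the groups around N7 would cost some energy and keep the forming bond long. The forecaster reasoned that a more nucleophilic nitrogen would give a somewhat earlier transition state than ammonia would. The forecaster expected C8-Cl6 to be stretched beyond its normal length at the transition state.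

Now for the geometry. Take the breaking bond: the computation shows C8-Cl6 at 1.79 Å at the reactant end of the path. The optimised saddle point shows N7-C8 of length 1.94 Å and C8-Cl6 at 2.35 Å at the saddle point. The product cation has an N7-C8 distance of 1.50 Å in the path's last minimum.

On the forming bond, the blind guess of 2.00 Å for N7-C8 at the saddle came out 0.06 Å too long. The forecast of 2.42 Å for C8-Cl6 ended up 0.07 Å too long.

What angle do the three reacting atoms make? The transition state shows N7-C8-Cl6 at 179° at the saddle point.

GFN2-xTB provided both the charges and the Wiberg bond orders. For the two reacting bonds you get an N7-C8 bond order of 0.42 in the transition structure and a C8-Cl6 bond order of 0.49.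

Which partner gives electrons? The substrate has given up charge at the transition state, and the chloromethane has taken up charge at the transition state.

How high does the barrier lie? A neural network potential named OrbMol v2 gave both energies and geometries. Counting starts at the separate molecules, in gas-phase electronic energy, unless noted. For this step the calculation finds a barrier of 24.7 kcal/mol. The blind guess of 23.0 kcal/mol for the barrier was 1.7 kcal/mol too low. The barrier rests on a single initial conformer. The potential approximates ωB97M-V/def2-TZVPD.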